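`Brc1ccc([CH2:7][OH:4])cc1.CC(C)[CH:2]=[O:5]`

The question is which bonds change in the step below, and what two calculations on its barrier say for a next step of its class. On the alcohol side, C7 is a benzylic carbon: it bears the hydroxyl oxygen O4, the named hydrogen H7, a second, unnamed hydrogen and a six-membered benzene ring, with bromine on the ring carbon para to the one that carries C7. O4 carries H4. On the aldehyde side, C2 bears O5 through a double bond, one hydrogen and an isopropyl group. As drawn, the reaction is `Brc1ccc([CH2:7][OH:4])cc1.CC(C)[CH:2]=[O:5]>>Brc1ccc([CH:7]=[O:4])cc1.CC(C)[CH2:2][OH:5]`. The step drawn here, read from left to right, is an uncatalysed transfer of two hydrogens from an alcohol to a carbonyl group. Four bonds to hydrogen change. At the alcohol, H7-C7 breaks and O4-H4 breaks. At the aldehyde, H7-C2 forms and H4-O5 forms. H7 thus passes from carbon to carbon, from C7 to C2, and H4 passes from oxygen to oxygen, from O4 to O5. C7-O4 rises to a double bond and C2-O5 drops to a single bond. The ring, the bromine and the isopropyl group carry none of the changing bonds. New in `[O:4]=[CH:7]c1ccc(Br)cc1` is the carbonyl group at C7, which now bears O4, one hydrogen and the ring. New in `CC(C)[CH2:2][OH:5]` is the hydroxyl group at O5, and C2 now bears the former H7 beside its own hydrogen and the isopropyl group. Counted from the separated molecules: electronic energies, gas phase, geometries from B3LYP-D3(BJ)/def2-SVP throughout. This step's barrier reads 24.3 kcal/mol at M06-2X/def2-TZVP and 25.4 kcal/mol at ωB97M-V/def2-TZVP, a move by +1.1 kcal/mol. For that change the class's median is +1.3 kcal/mol over 92 steps computed alike; eight of ten lie between +0.9 kcal/mol and +1.6 kcal/mol; this step lies inside that span. For a next step of this class computed alike: add the class's median to the barrier at M06-2X/def2-TZVP and allow for 0.4 kcal/mol: in eight of ten or more of these steps the sum lay that near the barrier at ωB97M-V/def2-TZVP. This step's own sum, 25.6 kcal/mol, misses its barrier at ωB97M-V/def2-TZVP by 0.2 kcal/mol: within the allowance; without the median added the miss is 1.1 kcal/mol; this step is itself among the 92 steps counted.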